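The bonds to be made and broken in `C=[CH:4]C.N[NH:5][CH:7]=O>>C=[C:4](C)[CH:7]=O.N[NH2:5]`: C4-C7 and H4-N5 form, C4-H4 and N5-C7 break. In this step a carbon-carbon bond forms, a hydrogen-nitrogen bond forms, a carbon-hydrogen bond breaks and a carbon-nitrogen bond breaks; the steps of its class, steps that start from two molecules, taken from a public data set and computed anew, all share this pattern of bonds between the same elements. The sorting looks at the changing bonds and at which of them share an atom, at nothing beyond in the molecules; the members hold up to 10 non-hydrogen atoms.

What are the two molecules? One, `C=[CH:4]C`, is propene: a terminal methylene group is double-bonded to C4, and C4 also bears a methyl group and H4. H4 is the hydrogen on the inner alkene carbon, so the bond to be broken there is a vinylic one. The other, `N[NH:5][CH:7]=O`, is formic hydrazide: N5 bears an amino group, one hydrogen and C7, and C7 is a carbonyl carbon with a double bond to oxygen and one hydrogen of its own. N5-C7 is the amide bond of this molecule.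

Which atoms meet? C4 takes up C7 and N5 takes up H4, so each of the two molecules hands one atom or group to the other. At the saddle point C4, H4, N5 and C7 form a ring of four atoms.

What is new in the products? In `C=[C:4](C)[CH:7]=O`, an aldehyde, C4 now bears C7 where it bore H4. In `N[NH2:5]`, hydrazine, N5 now bears the former H4 where it bore C7.

Both barriers are electronic energies in the gas phase, counted from the separated molecules, on geometries from B3LYP-D3(BJ)/def2-SVP. From M06-2X/def2-TZVP to ωB97M-V/def2-TZVP this step's barrier goes from 72.0 kcal/mol to 72.5 kcal/mol: by +0.5 kcal/mol. That move has a median of 0.0 kcal/mol in its class (130 steps computed alike) and runs from -0.9 kcal/mol to +0.5 kcal/mol in eight of ten: this step lies at the upper edge of that span. The class's median move is small, 0.0 kcal/mol, so it is the allowance that counts; for a next step computed alike expect the barrier at ωB97M-V/def2-TZVP within 0.9 kcal/mol of its barrier at M06-2X/def2-TZVP plus the class's median: eight of ten or more of the counted steps lay inside. This step's own barriers, 72.0 kcal/mol at M06-2X/def2-TZVP and 72.5 kcal/mol at ωB97M-V/def2-TZVP, differ by 0.5 kcal/mol; the class's median added gives a sum of 72.0 kcal/mol, 0.5 kcal/mol away: within the allowance. This step is one of the 130 steps counted.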